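The forecaster thought at once of an amino group handed from a carbonyl carbon to an imine carbon. What the drawn structures show is this: in the reactant `[H]/N=[CH:5]/[C:4](C)(C)[C:6](=[O:8])[NH2:9]` the carbon C4 carries two methyl groups, the imine carbon C5 and the amide carbon C6, and C6 bears O8 and the amino nitrogen N9. On the product side stand `C[C:4](C)=[C:6]=[O:8]` and `[H]/N=[CH:5]/[NH2:9]`. Between the two pictures N9-C5 forms, C4-C5 breaks and C6-N9 breaks, and the reacting atoms C4, C5, N9 and C6 form a ring of four atoms at the transition state.

The forecaster reasoned that the amide nitrogen shares its lone pair with the carbonyl group and would therefore be a poor nucleophile toward the imine carbon. It reasoned that the amide carbon-nitrogen bond is strong and would be costly to give up. The forecaster argued that making a cumulated carbonyl compound from an amide should cost energy, since it judged such a product to be rich in energy. In the forecaster's view the two methyl groups and the delocalisation in the nitrogen-containing product would help, but it thought that they would not offset what is lost. The forecaster expected poor orbital overlap in a four-membered arrangement. From all this a high barrier was expected. The forecaster reasoned that products above the reactant should give a late transition state. It expected the bond from the carbonyl carbon to nitrogen to be stretched a good deal there, and it expected the new bond from nitrogen to the imine carbon to be partly made.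

The RGD1 data set reports no path followed from this saddle point at a DFT level; it assigned the saddle point to this reaction with a trained classifier. The saddle point and the energies are the set's: electronic energies at B3LYP-D3/TZVP in the gas phase, each side as the set optimised it, each molecule on its own. Ours, at B3LYP-D3(BJ)/def2-SVP on the set's geometries, are the bond orders (Wiberg, IAO basis) and the IAO charges.

The geometry of the four-membered ring comes before the energies. For the new bond the optimised saddle point has an N9-C5 distance of 1.60 Å at the transition state, with a bond order of 0.74 for N9-C5. On this length, the forecast of 1.75 Å for N9-C5 is 0.15 Å longer than the calculated value and counts as a hit. The amide bond that is given up shows a C6-N9 distance of 1.56 Å and a bond order of 0.78 for C6-N9. The forecast of 1.95 Å for C6-N9 is 0.39 Å longer than the calculated value. The third side of the ring, the bond from the carbon with the two methyl groups to the imine carbon, is found with a C4-C5 distance of 1.86 Å; the bond order of C4-C5 at the transition state, 0.57, is smaller than that of C6-N9, 0.78.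

How far has each bond come at the saddle point? In shares of the change in bond order, N9-C5 has made 61% of its change in bond order at the transition state, and C4-C5 has made 42% of its change in bond order. For the amide bond, C6-N9 has made 37% of its change in bond order. Over the set, the three forming and breaking bonds have made 47% of their change in bond order on average, and the calculation adds a synchronicity of 0.84 at the transition state. As to where the saddle point stands between the two sides: the blind forecast that the transition state would be late does not hold: the transition state is central.

The energies remain. The two products come out with a reaction energy of 32.5 kcal/mol. For the back reaction the computed figure is a 39.5 kcal/mol reverse barrier above the separate products. In the forward direction the data set has a barrier of 72.0 kcal/mol above the reactant. Against that height, the blind forecast of 52.0 kcal/mol for the barrier lies 20.0 kcal/mol under the calculated value.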